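`C[C:9]1=[C:11](C(F)(F)F)[C@@:1]2(F)[C:10](=O)[O:2][C@@H:8]1[CH:3]=[CH:7]2`

The reactant is a bicycle with two bridgeheads, C1 and C8. On C1 sit a fluorine atom and the carbonyl carbon C10; next to C1 stands C11, which carries a trifluoromethyl group. On C8 sit a hydrogen atom and the ring oxygen O2; next to C8 stands C9, which carries a methyl group. C9 and C11, joined by a double bond, form one carbon bridge between C8 and C1. C3 and C7, joined by another double bond, form a second one. The third bridge is the lactone link through C10 and O2, with its carbonyl oxygen on C10.

Written out, the step is `C[C:9]1=[C:11](C(F)(F)F)[C@@:1]2(F)[C:10](=O)[O:2][C@@H:8]1[CH:3]=[CH:7]2>>O=[C:10]=[O:2].C[c:9]1[cH:8][cH:3][cH:7][c:1](F)[c:11]1C(F)(F)F`. As drawn, from left to right, this step is a retro-Diels-Alder loss of carbon dioxide from the bicyclic adduct of a 2-pyrone and an alkyne. Two bonds break, C1-C10 and C8-O2, and none forms. C10 and O2 end in carbon dioxide with the carbonyl oxygen. C1, C7, C3, C8, C9 and C11 end in the benzene ring of the other product, with the fluorine atom on C1, the hydrogen atom on C8, the trifluoromethyl group on C11 and the methyl group on C9, each on the atom where it stood.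

What follows is electronic energy at B3LYP-D3(BJ)/def2-SVP in the gas phase wherever nothing else is named, with each barrier counted from the minimum at the reactant end of the path. By bond order is meant the Wiberg bond order in the IAO basis, by charge the IAO charge. The atoms to look at are C1 and C10, and C8 and O2, the two pairs whose links are drawn as broken. 1% into the stretch of the path in which the bonds change, the electronic energy at B3LYP-D3(BJ)/def2-SVP in the gas phase stands at 4.4 kcal/mol above the minimum at the reactant end of the path; C1-C10 is 1.58 Å long (bond order 0.84), C8-O2 is 1.57 Å long (0.83).

The path has a single stage. Where does the transition state lie? The transition state comes at 36% of the stretch of the path in which the bonds change.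

How high does it stand? The calculation gives a barrier in electronic energy above the minimum at the reactant end of the path at B3LYP-D3(BJ)/def2-SVP in the gas phase that comes to 16.2 kcal/mol. Right beside it stands a barrier in electronic energy above the minimum at the reactant end of the path at ωB97M-V/def2-TZVP//B3LYP-D3(BJ)/def2-SVP in the gas phase that comes to 21.3 kcal/mol.

What do the pairs C1 and C10, and C8 and O2, look like at the saddle point? 36% into the stretch of the path in which the bonds change, the electronic energy at B3LYP-D3(BJ)/def2-SVP in the gas phase stands at 16.2 kcal/mol above the minimum at the reactant end of the path; C1-C10 is 1.79 Å long (bond order 0.58), C8-O2 is 1.90 Å long (0.46). The point at 36% of that stretch is not the path's end: its energy stands 70.7 kcal/mol above the minimum at the product end of the path. The step has a reaction energy in electronic energy between the minima at the two ends of the path at B3LYP-D3(BJ)/def2-SVP in the gas phase that comes to -54.5 kcal/mol.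

How far have the bond changes come at the transition state? Judged by how far the bond changes have come at the transition state, 41% on average (under 40% early, over 60% late), the transition state is central; the per cent of the stretch says where it lies on the way, which is another measure.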